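Let us start with what stands on the board. The reactant is `[H]/[N:8]=[CH:2]/C[CH2:6][NH:5][NH2:1]`, an open chain. At one end sits an imine: N8 carries a hydrogen and is doubly bonded to C2, and C2 carries one hydrogen of its own. One unlabelled methylene group joins C2 to C6, itself a methylene carbon. C6 is bonded to N5, and N5 to the terminal N1, which bears H1. The products are `NC1CC1`, a three-membered carbon ring with an amino group, and `[H]/N=N\[H]`.

We read the bond changes off the two sides. C6-C2 forms, and that closes the small ring. N8-H1 forms, which turns the imine nitrogen into the amino nitrogen. C6-N5 breaks and N1-H1 breaks, so the two nitrogens leave as one fragment. C2-N8 drops to a single bond, and N5-N1 rises to a double bond. The reacting atoms H1, N1, N5, C6, C2 and N8 form a ring of six at the transition state.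

Now, what would one say with the structures alone? The forecaster reasoned that the hydrogen shift would come ahead of everything else, since it judged a transfer from nitrogen to nitrogen to be easy. Within that shift it expected N1-H1 to change before N8-H1, because it thought the hydrazine nitrogen would let go as the imine nitrogen accepts. The forecaster thought that the cleavage of C6-N5 and the closure of C6-C2 would come only beyond the saddle point, so it expected a path in two stages through one transition state. The forecaster pictured the hydrogen midway and the heavy atoms lagging, so the saddle point should be central. For the barrier it expected the cost of a cyclic rearrangement and of building the small ring, which the new double bond between the nitrogens should offset in part.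

Before we walk the path we fix our conventions: the level is B3LYP-D3(BJ)/def2-SVP in the gas phase and the energies are given in electronic energy, unless something else is named; a barrier is counted from the minimum at the reactant end of the path. On the other quantities, the bond orders are of Wiberg's kind, in the IAO basis and the charges are IAO charges.

We begin near the reactant end and look at where H1 stands between its two nitrogens, and at what C6 is doing. 25% into the stretch of the path in which the bonds change, the electronic energy at B3LYP-D3(BJ)/def2-SVP in the gas phase stands at 43.9 kcal/mol above the minimum at the reactant end of the path; C6-C2 is 2.40 Å long (bond order 0.02), N8-H1 is 1.73 Å long (0.12), C6-N5 is 2.03 Å long (0.75), N1-H1 is 1.02 Å long (0.79).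

Where does the top of the path lie? In the calculation the transition state comes at 51% of the stretch of the path in which the bonds change. The climb to it comes out as a barrier of 72.1 kcal/mol in electronic energy above the minimum at the reactant end of the path at B3LYP-D3(BJ)/def2-SVP in the gas phase. On the same geometries the second level gives a barrier of 81.5 kcal/mol in electronic energy above the minimum at the reactant end of the path at ωB97M-V/def2-TZVP//B3LYP-D3(BJ)/def2-SVP in the gas phase. As for the height, the blind forecast of 38.0 kcal/mol for the barrier in electronic energy above the minimum at the reactant end of the path at B3LYP-D3(BJ)/def2-SVP in the gas phase came out 34.1 kcal/mol too low. On the place of the saddle point among the bond changes, the blind forecast that the transition state would be central does not hold: judged by how far the bond changes have come, the transition state is late.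

Next we ask about H1 itself, and how its two bonds share the transfer. The forecast that N1-H1 would change before N8-H1 along the path does not hold: along the path N1-H1 and N8-H1 change together.

Then the carbon-carbon bond, the one that closes the small ring. Computed along the whole stretch, along the path N1-H1 changes before C6-C2. The departure of the nitrogen fragment can be set against the ring closure too: along the path C6-N5 changes before C6-C2.

Beyond the saddle point the thing to watch is the distance between C6 and C2, next to what remains between C6 and N5. 76% into the stretch of the path in which the bonds change, the electronic energy at B3LYP-D3(BJ)/def2-SVP in the gas phase stands at 67.4 kcal/mol above the minimum at the reactant end of the path; C6-C2 is 2.11 Å long (bond order 0.52), N8-H1 is 1.03 Å long (0.82), C6-N5 is 2.62 Å long (0.13), N1-H1 is 1.91 Å long (0.09).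

What is left is the overall shape of the path. The blind forecast that the path would run in two stages does not hold: the path has a single stage.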